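Start with what is drawn: `C=C/C=C/[c:8]1o[cH:7][cH:6][cH:2]1.NC(=O)[CH:4]=[CH2:3]>>C=C/C=C/[C@@:8]12O[C@@H:7]([CH:6]=[CH:2]1)[CH2:3][C@@H:4]2C(N)=O`. Partner A is `C=C/C=C/[c:8]1[cH:2][cH:6][cH:7]o1`, which bears C2, C6, C7 and C8, and partner B is `[CH2:3]=[CH:4]C(N)=O`, which bears C3 and C4. The ring oxygen of partner A sits between C7 and C8. C8 also carries the open butadienyl chain, and C7 carries a hydrogen. On partner B, C4 bears the carbamoyl group and C3 is a methylene end.

As drawn, from left to right, this step is a Diels-Alder reaction.

C8-C4 and C7-C3 are the new bonds, and they tie the two partners together. C2-C6 rises to a double bond. C8-C2, C6-C7 and C4-C3 each drop to a single bond. With the chain on C8 and the carbamoyl group on C4, which of the two new bonds has come further at the transition state? And which partner gives electrons to the other?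

This is the exo transition state, and the reacting atoms form a ring of six atoms. The optimised structure has C8-C4 at 2.61 Å and C7-C3 at 1.84 Å at the transition state. The bond orders are of Wiberg's kind, in the IAO basis and the charges are IAO charges, at B3LYP-D3(BJ)/def2-SVP. C8-C4 has covered 22% of the way to its product bond order at the transition state, and C7-C3 has covered 63% of the way to its product bond order. Along the path C7-C3 changes before C8-C4. The transition state is central, and the path has a single stage.

On the flow of electrons, partner A has given up 0.17 e of charge at the transition state, and partner B has taken up 0.17 e of charge at the transition state. The frontier orbitals of the two partners offer a second view: the gap from the HOMO of partner A to the LUMO of partner B at B3LYP-D3(BJ)/def2-SVP, 4.5 eV, is smaller than the gap from the HOMO of partner B to the LUMO of partner A at B3LYP-D3(BJ)/def2-SVP, 5.4 eV.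

How high is the climb? Energies are given in electronic energy at ωB97M-V/def2-TZVP//B3LYP-D3(BJ)/def2-SVP in the gas phase and a barrier is counted from the separated molecules, unless something else is named. The calculation gives an 18.4 kcal/mol barrier in electronic energy above the separated molecules at ωB97M-V/def2-TZVP//B3LYP-D3(BJ)/def2-SVP in the gas phase. What does it cost to bend each partner into shape, and what comes back once they interact? The 19.3 kcal/mol of electronic energy to distort partner A, the 14.9 kcal/mol of electronic energy to distort partner B and the electronic interaction energy of -21.1 kcal/mol between them add up to the barrier of 13.1 kcal/mol in electronic energy above the separated molecules at B3LYP-D3(BJ)/def2-SVP in the gas phase.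

Where does the step end? Past the saddle point lies the product, with a reaction energy of -12.7 kcal/mol in electronic energy between the separate, relaxed molecules of the two sides at ωB97M-V/def2-TZVP//B3LYP-D3(BJ)/def2-SVP in the gas phase.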